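How far off was the forecast made from the structures alone for this step?

Let us take it patiently, beginning with what the forecaster had in front of it. It could see the drawn structures and the bonds that change, but it could see no number from the calculation. The step as drawn runs `CC(N)(N)[CH3:4].N[CH:5]=[O:1]>>CC(N)(N)[CH2:4][CH:5](N)[OH:1]`. Partner A is `CC([CH3:4])(N)N`, which bears C4 and H4, and partner B is `N[CH:5]=[O:1]`, which bears O1 and C5. Reading the drawing, C4 is a methyl carbon on a carbon that bears two amino groups and a second methyl group. C5 is the carbonyl carbon of partner B, and it carries an amino group. Two bonds form, C5-C4 and O1-H4. C4-H4 breaks, and C5-O1 drops to a single bond.

Now follow the forecaster's line of thought. The forecaster pictured one four-centre arrangement of C4, H4, O1 and C5. It expected no additional pi bond to relieve that geometry. The forecaster judged that C4-H4 was an ordinary unactivated bond. The forecaster reasoned that the two amino groups sat on the neighbouring carbon and could not stabilise charge on C4. In the forecaster's view, the nitrogen lone pair of partner B would make C5 less electrophilic. The forecaster concluded that both partners would be relatively inert and that the step would be costly. Turning to the geometry, the forecaster reasoned that H4 would have to travel around the ring. It expected C4-H4 to stretch considerably before the saddle point. It also expected O1-H4 to be short by then. The forecaster concluded that the transition state would be late.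

Now to the calculation, starting with the height of the step: what follows is electronic energy at ωB97M-V/def2-TZVP on geometries from B3LYP-D3(BJ)/def2-SVP in the gas phase wherever nothing else is named, with each barrier counted from the separated molecules. The calculation gives a 70.1 kcal/mol barrier in electronic energy above the separated molecules at B3LYP-D3(BJ)/def2-SVP in the gas phase. Next comes a 73.8 kcal/mol barrier in electronic energy above the separated molecules at ωB97M-V/def2-TZVP//B3LYP-D3(BJ)/def2-SVP in the gas phase. The blind forecast of 68.0 kcal/mol for the barrier in electronic energy above the separated molecules at ωB97M-V/def2-TZVP//B3LYP-D3(BJ)/def2-SVP in the gas phase was 5.8 kcal/mol too low.

Look next at what each partner pays at the saddle point. The electronic distortion energy of partner B at B3LYP-D3(BJ)/def2-SVP in the gas phase, 10.9 kcal/mol, is smaller than that of partner A, 79.6 kcal/mol. Opposite that, the calculation finds an electronic interaction energy of -20.3 kcal/mol between the two distorted partners at the transition state at B3LYP-D3(BJ)/def2-SVP in the gas phase. The frontier orbitals give a second view of the pair: the gap from the HOMO of partner A to the LUMO of partner B at B3LYP-D3(BJ)/def2-SVP, 6.9 eV, is smaller than the gap from the HOMO of partner B to the LUMO of partner A at B3LYP-D3(BJ)/def2-SVP, 7.9 eV.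

Before we reach the bonds, one convention is needed: charges are IAO charges and bond orders are Wiberg bond orders in the IAO basis, at B3LYP-D3(BJ)/def2-SVP. Charge moves between the partners on the way up, since partner A has taken up 0.19 e of charge at the transition state, and partner B has given up 0.19 e of charge at the transition state. Atom by atom, the calculation places -0.39 e on C4 at the reactant end of the path and -0.65 e on C4 at the transition state. For the travelling hydrogen it places 0.15 e on H4 at the reactant end of the path and 0.33 e on H4 at the transition state.

Now take the bonds one at a time, starting with the bond that breaks. The calculation has C4-H4 measuring 1.10 Å at the reactant end of the path and C4-H4 measuring 1.84 Å at the transition state. The forecast of 1.50 Å for C4-H4 was 0.34 Å too short.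

Then comes the bond to oxygen. The optimised structures have O1-H4 measuring 0.96 Å at the product end of the path and O1-H4 measuring 1.05 Å at the transition state. The forecast of 1.22 Å for O1-H4 was 0.17 Å too long.

The carbon-carbon pair shows C5-C4 measuring 2.49 Å and C5-C4 measuring 1.54 Å at the product end of the path.

Lengths are one reading of the saddle point, and bond orders are another. The optimised structure carries C4-H4 with a bond order of 0.21 at the transition state and O1-H4 with a bond order of 0.59. Beside them stand C5-C4 with a bond order of 0.21 and C5-O1 with a bond order of 1.22.

How does the motion run? The path has a single stage, and along the path C4-H4 and O1-H4 change together. As for the carbon-carbon pair, along the path C5-C4 lags behind C4-H4.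

How far has each bond come? C4-H4 has made 78% of its change in bond order at the transition state. In the same structure, O1-H4 has made 68% of its change in bond order. C5-C4 has made 22% of its change in bond order. The three forming and breaking bonds have made 56% of their change in bond order on average. On where the saddle point lies along the path, the blind forecast that the transition state would be late does not hold: the saddle point is central.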